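Bonds to make and break in `C=[CH:2][N:1](N)/[C:3](C)=[N:9]/C>>C=[CH:2][N:9](C)/[C:3](C)=[N:1]/N`: C2-N9 forms, N1-C2 breaks. A carbon-nitrogen bond forms, a carbon-nitrogen bond breaks, a carbon-nitrogen single bond becomes a double bond and a carbon-nitrogen double bond becomes a single bond: this step and the other members of its class, steps that start from one molecule, taken from two public data sets and computed anew, share this pattern of bonds. In the steps of one class the same bonds change and the same ones share an atom; the members have at most 9 non-hydrogen atoms.

The reactant is a neutral open-chain amidine. Its central carbon C3 carries a methyl group, a double bond to N9 and a single bond to N1. N9 bears a methyl group and has no hydrogen. N1 has three neighbours and no hydrogen: C3, the nitrogen of an amino group, and C2. C2 is the inner carbon of a vinyl group, with one hydrogen and a double bond to a terminal methylene carbon. The two bonds in play at C2 share that atom, and it is the one that changes its nitrogen partner. At C3, N1-C3 rises to a double bond and C3-N9 drops to a single bond. At the saddle point the reacting atoms C2, N1, C3 and N9 form a ring of four atoms. New in the product are the vinyl group on N9, next to its methyl group, and the double bond from C3 to N1, whose remaining neighbour is the amino nitrogen.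

Counted from the minimum at the reactant end of the path: electronic energies, gas phase, geometries from B3LYP-D3(BJ)/def2-SVP throughout. From B3LYP-D3(BJ)/def2-SVP to ωB97M-V/def2-TZVP this step's barrier goes from 54.7 kcal/mol to 53.1 kcal/mol: by -1.6 kcal/mol. The 83 steps of its class computed alike show -0.6 kcal/mol in the median for that change, eight of ten between -2.2 kcal/mol and +4.5 kcal/mol: this step lies inside that span. The class's median move, -0.6 kcal/mol, is smaller than the allowance, so it is the allowance that counts; take the barrier at B3LYP-D3(BJ)/def2-SVP of a next step computed alike and add the median of its class; the barrier at ωB97M-V/def2-TZVP should lie within 5.1 kcal/mol of that: eight of ten or more of the counted steps lay inside. If nothing is added, this step's barrier at B3LYP-D3(BJ)/def2-SVP is 1.6 kcal/mol off the one at ωB97M-V/def2-TZVP; with the median added the sum reads 54.1 kcal/mol and misses by 1.0 kcal/mol: within the allowance. This step is one of the 83 steps counted.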